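A: What exactly changes between the two sides of this step, atom by atom?

B: Let us take it slowly, beginning with the groups on the reacting atoms, and keep the labelled reaction in front of us: `C[N-:4][N+:6]#[C:2]c1ccc(F)cc1.C[C:5]#[CH:1]>>C[n:4]1[n:6][c:2](-c2ccc(F)cc2)[c:5](C)[cH:1]1`. As drawn, from left to right, this step is a 1,3-dipolar cycloaddition of a nitrile imine to an alkyne. On the left, `C[N-:4][N+:6]#[C:2]c1ccc(F)cc1` carries a methyl group on N4, which has a formal negative charge, and N4 is bonded to N6, which has a formal positive charge and carries no group of its own. N6 is joined by a triple bond to C2, and C2 bears a para-fluorophenyl group. The partner, `[CH:1]#[C:5]C`, is propyne: its triple bond runs between C5, which bears a methyl group, and C1, the terminal carbon, which bears one hydrogen. On the right stands one molecule, `C[c:5]1[cH:1][n:4](C)[n:6][c:2]1-c1ccc(F)cc1`, a pyrazole: a ring of five atoms with two neighbouring nitrogens and no formal charges. Two bonds are new there. C2-C5 forms between the aryl-bearing carbon and the methyl-bearing alkyne carbon, and N4-C1 forms between the methylated nitrogen and the terminal carbon. The step breaks no bond as drawn: C2-N6 and C5-C1, triple on the left, are ring bonds on the right.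

Both levels are run on one set of geometries, from B3LYP-D3(BJ)/def2-SVP; each reaction energy is taken between the separate, relaxed molecules of the two sides; the comparison is of electronic energies in the gas phase. This step's reaction energy is -109.4 kcal/mol at B3LYP-D3(BJ)/def2-SVP and -100.8 kcal/mol at B3LYP-D3(BJ)/def2-TZVP: a shift of +8.6 kcal/mol. In this class, with 384 steps counted, the shift has its median at +8.7 kcal/mol; +7.9 kcal/mol to +10.2 kcal/mol holds eight of ten; among those counted, this step lies inside that span. With a further step of this class in hand, add 8.7 kcal/mol to the value at B3LYP-D3(BJ)/def2-SVP, and the result estimates its reaction energy at B3LYP-D3(BJ)/def2-TZVP, with a margin of 1.5 kcal/mol, that span's farthest reach from its median; the margin is on the shift between the two levels alone, not on how accurate either level is. Worked on this step, -109.4 kcal/mol plus 8.7 kcal/mol makes -100.7 kcal/mol; the value computed at B3LYP-D3(BJ)/def2-TZVP is -100.8 kcal/mol; 0.1 kcal/mol apart, inside the margin.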